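How high is the barrier of this step, and how far does the number differ from one level of theory to the next?

Let us begin with the drawing: `N#CC[N:2]=[N+:3]=[N-:5].C[C:1](C)=[CH:6]C1CCC1>>C[C:1]1(C)[N:2](CC#N)[N:3]=[N:5][C@@H:6]1C1CCC1`. In the azide, N2 carries a methylene group, and that methylene carries the cyano group. N3 is the central nitrogen and N5 the terminal one. In the alkene, C1 carries two methyl groups, while C6 carries one hydrogen and a cyclobutane ring.

As drawn, from left to right, this step is a 1,3-dipolar cycloaddition of an azide to an alkene.

Now compare the two sides of the drawing. Two new bonds link the molecules: N2-C1 forms at the carbon with the two methyl groups, and N5-C6 forms at the carbon with the cyclobutane ring. N2-N3 drops to a single bond, and C1-C6 drops to a single bond. At the saddle point the reacting atoms form a ring of five atoms.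

The saddle point and the minima on both sides were optimised at B3LYP-D3(BJ)/def2-SVP, and every other level we meet is a single point on those structures. That leaves three open questions. How high does the saddle point stand at the level of the optimisation? How far does the barrier differ at the other levels? And what happens to the reaction energy from level to level?

Take the optimisation level to start with. The setting, unless another is named: electronic energy, B3LYP-D3(BJ)/def2-SVP, the gas phase, with a barrier measured from the separated molecules. The calculation gives an 11.0 kcal/mol barrier above the separated molecules, in electronic energy at B3LYP-D3(BJ)/def2-SVP in the gas phase. Over the whole step we have a reaction energy that comes to -32.1 kcal/mol between the separate, relaxed molecules of the two sides, in electronic energy at B3LYP-D3(BJ)/def2-SVP in the gas phase.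

Now change the basis set and leave everything else as it was. That single point returns a 15.3 kcal/mol barrier above the separated molecules, in electronic energy at B3LYP-D3(BJ)/def2-TZVP//B3LYP-D3(BJ)/def2-SVP in the gas phase. The same single point also yields a reaction energy that comes to -24.1 kcal/mol between the separate, relaxed molecules of the two sides, in electronic energy at B3LYP-D3(BJ)/def2-TZVP//B3LYP-D3(BJ)/def2-SVP in the gas phase. From B3LYP-D3(BJ)/def2-SVP to B3LYP-D3(BJ)/def2-TZVP//B3LYP-D3(BJ)/def2-SVP the barrier, counted from the separated molecules, rises by 4.3 kcal/mol; both barriers are in electronic energy in the gas phase.

Next, keep that basis set and change the functional. This single point returns a 15.4 kcal/mol barrier above the separated molecules, in electronic energy at PBE0-D3(BJ)/def2-TZVP//B3LYP-D3(BJ)/def2-SVP in the gas phase. For the whole step it yields a reaction energy that comes to -32.9 kcal/mol between the separate, relaxed molecules of the two sides, in electronic energy at PBE0-D3(BJ)/def2-TZVP//B3LYP-D3(BJ)/def2-SVP in the gas phase. From B3LYP-D3(BJ)/def2-SVP to PBE0-D3(BJ)/def2-TZVP//B3LYP-D3(BJ)/def2-SVP the barrier, counted from the separated molecules, rises by 4.4 kcal/mol; both barriers are in electronic energy in the gas phase.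

The last level in our set has another functional and another basis set. Its single point delivers a 16.0 kcal/mol barrier above the separated molecules, in electronic energy at ωB97X-D/6-311+G(d,p)//B3LYP-D3(BJ)/def2-SVP in the gas phase. Beside that stands a reaction energy that comes to -36.5 kcal/mol between the separate, relaxed molecules of the two sides, in electronic energy at ωB97X-D/6-311+G(d,p)//B3LYP-D3(BJ)/def2-SVP in the gas phase. From B3LYP-D3(BJ)/def2-SVP to ωB97X-D/6-311+G(d,p)//B3LYP-D3(BJ)/def2-SVP the barrier, counted from the separated molecules, rises by 5.0 kcal/mol; both barriers are in electronic energy in the gas phase.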